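The forecaster's first thought on seeing `COC(=O)[c:8]1o[cH:7][cH:3][cH:1]1.CCC[CH:9]=[O:6]>>CCC[C@@H:9]1[C@@H:7]2O[C@@:8](C(=O)OC)([CH:1]=[CH:3]2)[O:6]1` was that this step should be difficult. I read the drawing before going further.

The step drawn here, read from left to right, is a hetero-Diels-Alder reaction of a diene with a heterodienophile.

Partner A is `COC(=O)[c:8]1[cH:1][cH:3][cH:7]o1`, which bears C1, C3, C7 and C8, and partner B is `CCC[CH:9]=[O:6]`, which bears O6 and C9.

The ring of partner A has five atoms: the ring oxygen, C7, C3, C1 and C8. The ring oxygen joins C7 and C8. C8 carries the ester group. In partner B, C9 is the carbonyl carbon, bonded to O6 and to the propyl chain. Two bonds form: C7-C9 and C8-O6. The product is bicyclic, with the ring oxygen bridging C7 and C8. C3-C1 rises to a double bond. C7-C3 and C1-C8 each drop to a single bond. C9-O6 drops to a single bond.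

Now the forecaster's reasoning, one step at a time. The forecaster judged partner A a reluctant diene. The forecaster judged partner B a weak dienophile without acid activation. The forecaster argued that uniting two molecules would put an entropic cost on top of the electronic barrier. The forecaster concluded that the free-energy barrier would carry all of these costs. Next, the forecaster thought the adduct would be uphill from the reactants. It reasoned that the transition state should therefore resemble the product and lie late. Then the two new bonds. The forecaster reasoned that the ester group would make C8 a poor partner for O6. It reasoned that C7 would be the more nucleophilic ring site and that the electrophilic C9 would attach there. It expected C7-C9 to be the shorter new bond at the transition state and C8-O6 to be the longer one.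

Now the calculation. I take the geometry first. The optimised structure has C7-C9 at 1.83 Å at the transition state.

The forecast of 1.98 Å for C7-C9 turned out 0.15 Å too long, which counts as a hit.

I go on to the other new bond, where the saddle point shows C8-O6 at 2.00 Å.

The forecast of 2.30 Å for C8-O6 turned out 0.30 Å too long.

For scale, the path ends with C7-C9 at 1.57 Å at the product end of the path and C8-O6 at 1.44 Å.

How far have the bonds come? I fix the terms: bond orders are Wiberg bond orders in the IAO basis and charges are IAO charges, at B3LYP-D3(BJ)/def2-SVP. The computed saddle point has C7-C9 with a bond order of 0.63 at the transition state and C8-O6 with a bond order of 0.37. In the ring of partner A I read C3-C1 with a bond order of 1.64, C7-C3 with a bond order of 1.17 and C1-C8 with a bond order of 1.20. On partner B I find C9-O6 with a bond order of 1.30. C7-C9 stands at 66% of its change in bond order, and C8-O6 stands at 40% of its change in bond order. The two forming bonds have made 53% of their change in bond order on average. The blind forecast that the transition state would be late does not hold: this is a central transition state.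

Energies come last. I fix the convention: unless something else is named, barriers are counted from the separated molecules and given in free energy (low modes after Grimme, 1 atm), in the gas phase, at ωB97M-V/def2-TZVP//B3LYP-D3(BJ)/def2-SVP. I begin with the bending. Partner A needs 31.6 kcal/mol of electronic energy to distort partner A into its transition-state shape at B3LYP-D3(BJ)/def2-SVP in the gas phase. Partner B needs 23.4 kcal/mol of electronic energy to distort partner B into its transition-state shape at B3LYP-D3(BJ)/def2-SVP in the gas phase. The two bent partners meet with an electronic interaction energy of -27.2 kcal/mol between the two distorted partners at the transition state at B3LYP-D3(BJ)/def2-SVP in the gas phase. The whole step comes with a 24.0 kcal/mol reaction energy in free energy (low modes after Grimme, 1 atm) between the separate, relaxed molecules of the two sides at ωB97M-V/def2-TZVP//B3LYP-D3(BJ)/def2-SVP in the gas phase. Now the climb. The first figure is a barrier of 27.9 kcal/mol in electronic energy above the separated molecules at B3LYP-D3(BJ)/def2-SVP in the gas phase. The figure I commit to is a barrier of 44.1 kcal/mol in free energy (low modes after Grimme, 1 atm) above the separated molecules at ωB97M-V/def2-TZVP//B3LYP-D3(BJ)/def2-SVP in the gas phase. The blind forecast of 39.0 kcal/mol for the barrier in free energy (low modes after Grimme, 1 atm) above the separated molecules at ωB97M-V/def2-TZVP//B3LYP-D3(BJ)/def2-SVP in the gas phase turned out 5.1 kcal/mol too low.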